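`COC(=O)C[C:7]#[N+:4][S-:9].c1coc([C:6]#[CH:3])n1>>COC(=O)C[c:7]1[n:4][s:9][c:6](-c2ncco2)[cH:3]1`

`COC(=O)C[C:7]#[N+:4][S-:9].FC(F)[C:6]#[CH:3]>>COC(=O)C[c:7]1[n:4][s:9][c:6](C(F)F)[cH:3]1`

As drawn, from left to right, either reaction is a 1,3-dipolar cycloaddition of a nitrile sulfide to an alkyne.

The oxazol-2-yl member and the difluoromethyl member start from the same nitrile sulfide. In it, C7 carries a methylene group that bears a methyl ester. C7 is triple-bonded to N4, which has the positive charge, and N4 is bonded to S9, which has the negative charge. The partner in each member is a terminal alkyne: C3 holds the hydrogen, and C6 holds the substituent. Two bonds form, C7-C3 and S9-C6. No bond breaks as drawn: C7-N4 and C3-C6, the triple bonds of the reactants, stay on as bonds of the new ring.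

The one change between the members is the group on C6. In the oxazol-2-yl member, that group is an oxazole ring, attached through the carbon that lies between its oxygen and its nitrogen. This ring has five members: three carbons, one oxygen and one nitrogen. In the difluoromethyl member, the group is a single carbon bearing two fluorines and one hydrogen. In each member the group sits directly on a reacting atom, C6, which takes on the new bond to S9. C3, next to C6, keeps its hydrogen.

Each product is an isothiazole, a five-membered ring of three carbons, one nitrogen and one sulfur. The ring runs C7, N4, S9, C6, C3, with the ester side chain on C7 and the varied group on C6.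

One set of geometries, from B3LYP-D3(BJ)/def2-SVP, serves both levels; a gap is called only where it is larger than 1.0 kcal/mol; the kind of energy and the medium stay the same throughout: electronic energy, in the gas phase; either member's barrier starts from the separated molecules.

At B3LYP-D3(BJ)/def2-SVP the calculation gives 2.9 kcal/mol for the oxazol-2-yl member and 2.5 kcal/mol for the difluoromethyl member; the gap, 0.4 kcal/mol, is too close to call.

The oxazol-2-yl member's barrier stands at 6.4 kcal/mol and the difluoromethyl member's at 5.3 kcal/mol at B3LYP-D3(BJ)/def2-TZVP; the difluoromethyl member's is the lower by 1.1 kcal/mol.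

The change from B3LYP-D3(BJ)/def2-SVP to B3LYP-D3(BJ)/def2-TZVP moves the oxazol-2-yl member's barrier by +3.5 kcal/mol and the difluoromethyl member's by +2.8 kcal/mol; the gap, the difluoromethyl member's barrier less the oxazol-2-yl member's, goes from -0.4 kcal/mol to -1.1 kcal/mol: a move of 0.7 kcal/mol.

Across 312 counted pairs of 247 reactions in this class, the median size of a barrier's move is 2.2 kcal/mol, that of a gap's move 0.2 kcal/mol; 0.6 kcal/mol or less holds for eight of ten gaps; of the 99 pairs whose gap is called at B3LYP-D3(BJ)/def2-SVP, the order is kept at B3LYP-D3(BJ)/def2-TZVP by 81, turned round by none and too close to call for 18; this pair is one of those counted.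

For a further pair of this class, what the gap is at B3LYP-D3(BJ)/def2-SVP serves as the estimate at B3LYP-D3(BJ)/def2-TZVP, and 0.6 kcal/mol is what eight of ten keep within; a single barrier is another matter: its median move, 2.2 kcal/mol, is at least twice the gap's, 0.2 kcal/mol; these numbers leave aside how near either level comes to the truth.

For this pair the gap's move is 0.7 kcal/mol: beyond the 0.6 kcal/mol of eight in ten; at B3LYP-D3(BJ)/def2-SVP the two are too close to call; at B3LYP-D3(BJ)/def2-TZVP the difluoromethyl member has the lower barrier.

How often such an estimate holds was counted on some computed cases of the class; for further cases it may hold less often.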